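The dienophile `O=C/[CH:5]=[CH:7]/Cl` carries two different groups on its double bond: C5 bears the aldehyde group, C7 bears the chlorine, and the two groups stand trans across C5-C7. The aldehyde group is joined directly to C5, so its carbon-oxygen double bond is conjugated with C5-C7. C5 and C7 each keep one hydrogen beside their group. The diene `C1[CH:8]=[CH:4][CH:2]=[CH:3]1` is a five-membered ring: C8 and C3, the two ends of the diene, are both joined to the methylene carbon of the ring, while C4 and C2 form the middle of the diene. Each of these four carbons carries one hydrogen and no other group. The reaction is `C1[CH:8]=[CH:4][CH:2]=[CH:3]1.O=C/[CH:5]=[CH:7]/Cl>>O=C[C@H:5]1[C@@H:8]2C[C@@H:3]([CH:2]=[CH:4]2)[C@@H:7]1Cl`. Two bonds form, C8-C5 and C3-C7, and the reacting atoms make a ring of six atoms at the transition state. In the same step C4-C2 rises to a double bond, C8-C4 drops to a single bond, C2-C3 drops to a single bond and C5-C7 drops to a single bond. The methylene carbon ends up as the one-carbon bridge of a bicyclic product.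

Both paths make exactly these bonds, through an s-cis diene. They go by two names, endo and exo, and they end in two stereoisomers: `O=C[C@@H]1[C@@H](Cl)[C@@H]2C=C[C@H]1C2` on the endo path and `O=C[C@@H]1[C@@H](Cl)[C@H]2C=C[C@@H]1C2` on the exo path. From the structures one would expect the question to turn on which group lies under the diene ring. The forecaster reasoned that the aldehyde group would lie there on the endo path, with the chlorine toward the bridge. The forecaster thought that the carbonyl carbon could then overlap with the developing pi system of the diene. On the exo path the forecaster pictured the chlorine under the ring and the aldehyde group near the bridge. The chlorine lone pairs should then feel repulsion from the filled pi system of the diene, and they should offer no attractive overlap in return. The forecaster judged that a chlorine and an aldehyde group would take up comparable room, so that the overlap of the carbonyl would decide between the paths. The forecaster expected that the endo path would have the lower barrier, and it guessed a value for the gap as well.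

The level is ωB97M-V/def2-TZVP//B3LYP-D3(BJ)/def2-SVP in the gas phase and the energies are given in electronic energy, unless something else is named; a barrier is counted from the separated molecules. The blind forecast that the endo path would have the lower barrier holds: the barrier in electronic energy above the separated molecules at ωB97M-V/def2-TZVP//B3LYP-D3(BJ)/def2-SVP in the gas phase on the exo path, 14.3 kcal/mol, is higher than that on the endo path, 13.2 kcal/mol. As to the size of the gap, the blind forecast of 1.5 kcal/mol for the gap by which the endo path would lie below the other, both barriers taken in electronic energy above the separated molecules at ωB97M-V/def2-TZVP//B3LYP-D3(BJ)/def2-SVP in the gas phase, came out 0.4 kcal/mol too large, which counts as a hit. In the calculation, the barrier in electronic energy above the separated molecules at ωB97M-V/def2-TZVP//B3LYP-D3(BJ)/def2-SVP in the gas phase of the exo path lies 1.1 kcal/mol above that of the endo path. The endo path is favoured over the exo path, of the paths computed.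

Next come the products of the two paths, where the same bonds have formed. The reaction energy in electronic energy between the separate, relaxed molecules of the two sides at ωB97M-V/def2-TZVP//B3LYP-D3(BJ)/def2-SVP in the gas phase on the endo path, -30.4 kcal/mol, and that on the exo path, -30.4 kcal/mol, are about the same. The two transition states themselves follow, read through the bonds that are changing. By bond order is meant the Wiberg bond order in the IAO basis, by charge the IAO charge, at B3LYP-D3(BJ)/def2-SVP. On the position along the path, the transition state is early in both paths. A first comparison takes the four carbons at the ends of the forming bonds. The two paths are about the same in the mean share of their change in bond order that the two forming bonds have made, the charge on C8, the charge on C3, the charge on C5 and the charge on C7, all at the transition state. The contrast lies in the balance between the two new bonds. The synchronicity at the endo transition state, 0.61, is smaller than that at the exo transition state, 0.76. Path by path, the two new bonds can then be set against each other. C3-C7 is further along than C8-C5 at the endo transition state, and C3-C7 is further along than C8-C5 at the exo transition state. For a second reading of the two barriers, the barrier in electronic energy above the separated molecules at B3LYP-D3(BJ)/def2-SVP in the gas phase on the endo path, 7.0 kcal/mol, and that on the exo path, 7.9 kcal/mol, are about the same.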